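A: One group differs between `C/[N:1]=[CH:4]/[CH:8]=[C:9](/C)[O:6][C:5](C)=O` and `C/[N:1]=[C:4](/[CH:8]=[C:9](/C)[O:6][C:5](C)=O)C(C)C`: the hydrogen on C4 is replaced by an isopropyl group.

B: And the reaction itself? Where does C4 stand relative to the atoms that react?

A: In both members the acetyl group moves from O6 to N1. N1-C5 forms and O6-C5 breaks, one bond of each kind. C4 is bonded directly to N1, the atom that takes up the new bond, and the varied group stands on C4. C4 neither gains nor loses a neighbour. N1-C4 drops to a single bond and C4-C8 rises to a double bond. C8-C9 drops to a single bond and C9-O6 rises to a double bond.

B: What does the change at C4 do to the barrier? And does it reach the forming bond, the breaking bond, or both?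

A: For the energies, the level is ωB97M-V/def2-TZVP//B3LYP-D3(BJ)/def2-SVP in the gas phase and the energies are given in electronic energy, unless something else is named; a barrier is counted from the reactant at its lowest located minimum. In the calculation, from the hydrogen member to the isopropyl member the barrier in electronic energy above the reactant at its lowest located minimum at ωB97M-V/def2-TZVP//B3LYP-D3(BJ)/def2-SVP in the gas phase goes down by 3.0 kcal/mol, from 10.7 kcal/mol to 7.7 kcal/mol.

B: Now the two transition states. The group stands next to N1. The bond to ask about is N1-C5, and then O6-C5. Where on the path do the two structures lie?

A: For the electronic picture, charges are IAO charges and bond orders are Wiberg bond orders in the IAO basis, at B3LYP-D3(BJ)/def2-SVP. In the optimised structures, the transition state is early in both members.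

B: And the two bonds themselves, with the atoms at their ends?

A: Side by side, the two members are about the same in the N1-C5 distance, the O6-C5 distance, the charge on O6 and the charge on C5, all at the transition state.

B: That leaves N1, the atom beside the group. What charge does it carry in each member?

A: The computed saddle points have N1 with a charge of -0.19 e at the transition state of the hydrogen member, beside N1 with a charge of -0.21 e at the transition state of the isopropyl member.

B: Where does each step end, with the acetyl group on N1, C4-C8 double and C9-O6 double?

A: At the end of the step, the reaction energy in electronic energy between the separate, relaxed molecules of the two sides at ωB97M-V/def2-TZVP//B3LYP-D3(BJ)/def2-SVP in the gas phase for the isopropyl member, -11.3 kcal/mol, is lower than that for the hydrogen member, -7.1 kcal/mol.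

B: And the barriers at the level used for the geometries?

A: Here the calculation finds that the barrier in electronic energy above the reactant at its lowest located minimum at B3LYP-D3(BJ)/def2-SVP in the gas phase for the hydrogen member, 8.2 kcal/mol, is higher than that for the isopropyl member, 5.7 kcal/mol.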